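Which groups sit at the reacting atoms of `C[CH2:1][N+:4](C)(C)/C=[C-:8]/N`? N4 carries a positive formal charge and four carbon substituents: the ethyl group, attached through its methylene carbon C1, two methyl groups, and an alkene carbon that bears one hydrogen. That alkene carbon is double-bonded to C8, which carries a negative formal charge and an amino group, and no hydrogen. C1 bears two hydrogens and the terminal methyl group of the ethyl chain. Two atoms stand between C1 and C8 in the reactant: N4 and the alkene carbon. The product of the step is `C[CH2:1]/[C:8](N)=C\[N:4](C)C`.

The steps classed with this one are steps that start from one molecule, taken from a public data set and computed anew; they share one pattern of bonds with it: a carbon-carbon bond forms and a carbon-nitrogen bond breaks. The sorting looks at the changing bonds and at which of them share an atom, at nothing beyond in the molecule; the members hold up to 10 non-hydrogen atoms.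

Which bonds change here? C1-N4 breaks and C1-C8 forms in the same step, so the ethyl group passes from N4 to C8 as a whole.

What is new in the product? The new bond C1-C8 links the ethyl group to the alkene carbon that held the negative formal charge. C8, now neutral, bears the ethyl group and the amino group. N4, a neutral amine nitrogen now, bears the two methyl groups and the alkene carbon.

Both barriers are electronic energies in the gas phase, counted from the minimum at the reactant end of the path, on geometries from B3LYP-D3(BJ)/def2-SVP. From B3LYP/def2-SVP to B3LYP-D3(BJ)/def2-SVP this step's barrier goes from 33.3 kcal/mol to 33.6 kcal/mol: by +0.3 kcal/mol. That move has a median of +0.3 kcal/mol in its class (155 steps computed alike) and runs from -0.3 kcal/mol to +0.8 kcal/mol in eight of ten: this step lies inside that span. In the median the class hardly moves, by +0.3 kcal/mol: what matters is the allowance; for a next step computed alike expect the barrier at B3LYP-D3(BJ)/def2-SVP within 0.6 kcal/mol of its barrier at B3LYP/def2-SVP plus the class's median: eight of ten or more of the counted steps lay inside. This step's own barriers, 33.3 kcal/mol at B3LYP/def2-SVP and 33.6 kcal/mol at B3LYP-D3(BJ)/def2-SVP, differ by 0.3 kcal/mol; the class's median added gives a sum of 33.6 kcal/mol, 0.0 kcal/mol away: within the allowance. This step is one of the 155 steps counted. With the geometries unchanged, a better level, ωB97M-V/def2-TZVP, gives this step a barrier of 41.6 kcal/mol.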